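Which bonds change in this step, and what does its computed barrier say for a next step of its class? In `CCC/[C:2](=[N:9]\CC)[N:8](C)[C:6](C)=O>>CCC/[C:2]([N:9](CC)[C:6](C)=O)=[N:8]\C` the reacting atoms form the row N9, C2, N8 with C6 attached at N8; a propyl group sits on C2, an ethyl group on N9 and a methyl group on N8, while C6 is the carbonyl carbon of an acetyl group. The step drawn here, read from left to right, is a 1,3-shift of an acyl group between the two nitrogens of an amidine.

The reactant `CCC/[C:2](=[N:9]\CC)[N:8](C)[C:6](C)=O` is an open chain, and neither side of the reaction holds a ring. C2 is joined to N9 by a double bond and to N8 by a single bond. N9 is bonded to two carbons, C2 and the first carbon of the ethyl group. N8 is bonded to three carbons: C2, the methyl carbon and C6. C6 in turn bears its own methyl group and the carbonyl oxygen.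

Four bonds change in the same step. C6-N8 breaks and C6-N9 forms, so the acetyl group changes its nitrogen. N8-C2 rises to a double bond and C2-N9 drops to a single bond. The propyl, ethyl and methyl groups remain on the atoms that held them, and C6 keeps its methyl group and its oxygen, so the two sides are isomers.

The product `CCC/[C:2](=[N:8]\C)[N:9](CC)[C:6](C)=O` has the new C6-N9 bond and the new double bond N8-C2: N9 now bears the acetyl group beside its ethyl group, and N8 bears its methyl group and no acyl group.

Gas phase, electronic energies, barriers from the reactant at its lowest located minimum; the geometries come from B3LYP-D3(BJ)/def2-SVP. 33.2 kcal/mol at M06-2X/def2-TZVP, 31.3 kcal/mol at ωB97M-V/def2-TZVP: this step's barrier moves by -1.9 kcal/mol between the two. Over 49 steps of the class, computed alike, that change has a median of -1.7 kcal/mol; its middle eight tenths run from -2.0 kcal/mol to -1.3 kcal/mol: this step lies inside that span. For a next step of this class computed alike: add the class's median to the barrier at M06-2X/def2-TZVP and allow for 0.4 kcal/mol: in eight of ten or more of these steps the sum lay that near the barrier at ωB97M-V/def2-TZVP. For this step too the sum came within the allowance: 31.5 kcal/mol, 0.2 kcal/mol from its barrier at ωB97M-V/def2-TZVP; without the median added the miss is 1.9 kcal/mol; this step is one of the 49 steps counted.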